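I begin where the forecaster began, with the bare structures. The drawing: `C/[N:2]=[CH:8]/[O:7][c:6]1ccccn1>>C[N:2]([CH:8]=[O:7])[c:6]1ccccn1`. The step drawn here, read from left to right, is a Chapman rearrangement.

The forecaster thought the pyridine ring would migrate from oxygen to nitrogen. I read the atoms off the drawing. In the reactant, O7 joins C8 to C6, and C6 is a ring carbon next to the ring nitrogen. N2 bears a methyl group and is doubly bonded to C8. In the product, C6 sits on N2, and C8 is doubly bonded to O7. So C6-N2 forms and C6-O7 breaks. O7-C8 rises to a double bond, and C8-N2 drops to a single bond. I settle on those changes and move to the forecaster's route.

The forecaster pictured N2 attacking C6 from inside the molecule as O7 departed. It reasoned that N2, C8, O7 and C6 would be held in a tight arrangement at the transition state. The forecaster judged that this arrangement would force an awkward angle of attack at a great cost. It argued that the ring nitrogen next to C6 would drain the electron density pushed into the ring. That drain should bring the barrier down. The forecaster expected the tight arrangement to keep both partial bonds at similar, stretched lengths. It guessed a barrier, a length for each of the two bonds, and a transition state central between reactant and product.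

I keep those guesses beside me and turn to the calculation, one item at a time. Energy comes up now, and I need a common footing for it. Energies are given in electronic energy with zero-point energy at ωB97M-V/def2-TZVP//B3LYP-D3(BJ)/def2-SVP in the gas phase, unless something else is named, and a barrier is counted from the reactant at its lowest located minimum. I fix the two ends of the step. They are separated by a reaction energy of -21.3 kcal/mol in electronic energy with zero-point energy between the separate, relaxed molecules of the two sides at ωB97M-V/def2-TZVP//B3LYP-D3(BJ)/def2-SVP in the gas phase.

Now the climb. I want the height of the saddle point, level by level. Keeping the structures of the saddle point and of the minima on both sides as B3LYP-D3(BJ)/def2-SVP gave them, the barrier in electronic energy with zero-point energy above the reactant at its lowest located minimum in the gas phase is 38.3 kcal/mol at B3LYP-D3(BJ)/def2-SVP, 40.6 kcal/mol at M06-2X/6-311+G(d,p), 42.3 kcal/mol at M06-2X/6-31G(d), 41.1 kcal/mol at M06-2X/def2-TZVP and 38.1 kcal/mol at ωB97M-V/def2-TZVP. The blind forecast of 32.0 kcal/mol for the barrier in electronic energy with zero-point energy above the reactant at its lowest located minimum at ωB97M-V/def2-TZVP//B3LYP-D3(BJ)/def2-SVP in the gas phase lies 6.1 kcal/mol under the calculated value.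

I check the shape of the route. The path has a single stage.

Next I go to the two bonds at C6. In the calculation the nitrogen side shows C6-N2 at 1.42 Å at the product end of the path and C6-N2 at 1.85 Å at the transition state. The forecast of 1.95 Å for C6-N2 is 0.10 Å longer than the calculated value and counts as a hit. I move across the ring carbon to the oxygen side. There the optimised structure has C6-O7 at 1.38 Å at the reactant end of the path and C6-O7 at 1.73 Å at the transition state. The forecast of 1.90 Å for C6-O7 is 0.17 Å longer than the calculated value.

Lengths are done. I want charges and bond orders now, and I pin down what those words mean. The bond orders are of Wiberg's kind, in the IAO basis and the charges are IAO charges, at B3LYP-D3(BJ)/def2-SVP. I set each atom beside itself. The ring carbon has C6 with a charge of 0.33 e at the reactant end of the path against C6 with a charge of 0.34 e at the transition state. The oxygen has O7 with a charge of -0.32 e at the reactant end of the path against O7 with a charge of -0.39 e at the transition state. The chain nitrogen has N2 with a charge of -0.31 e at the reactant end of the path against N2 with a charge of -0.23 e at the transition state.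

One question remains: how far has each bond come at the saddle point? I take the two bonds at C6 and find C6-N2 with a bond order of 0.48 and C6-O7 with a bond order of 0.53. The other two bonds of the arrangement stand with O7-C8 with a bond order of 1.31 and C8-N2 with a bond order of 1.60. On average the two forming and breaking bonds stand at 45% of their change in bond order. I also note a synchronicity of 1.00 at the transition state. At the transition state, C6-O7 and C6-N2 are about equally far along. The blind forecast that the transition state would be central holds: the saddle point is central.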